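The bonds to make in `[CH:6]#[N+:1][NH-:9].CCO[CH:4]=[C:5](C)C>>CCO[C@@H:4]1[NH:9][N:1]=[CH:6][C:5]1(C)C` are C6-C5 and N9-C4. Nothing drawn breaks outright: C5-C4 drops to a single bond, and C6-N1, drawn triple on the left, is drawn double on the right. In `[CH:6]#[N+:1][NH-:9]` the atoms C6, N1 and N9 stand in a chain, with the formal plus charge on N1 and the formal minus charge on N9. In `CCO[CH:4]=[C:5](C)C` C4 carries the ethoxy group and C5 carries two methyl groups. The ends of the chain each take one alkene carbon, so a ring of five atoms closes in `CCO[C@@H]1NN=CC1(C)C`, with both formal charges gone. The step drawn here, read from left to right, is a 1,3-dipolar cycloaddition of a nitrile imine to an alkene. The reacting atoms form a ring of five atoms at the saddle point, which was optimised at B3LYP-D3(BJ)/def2-SVP along with the minima on both sides. Every other level here is a single point on those geometries. How high is the barrier, and how far does that number differ from level to level? And what does the reaction energy come to at each level?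

One note before any energy: what follows is electronic energy at B3LYP-D3(BJ)/def2-SVP in the gas phase, with each barrier counted from the separated molecules, wherever nothing else is named. Begin with the same basis set and the plain form of the same functional: set against B3LYP-D3(BJ)/def2-SVP, B3LYP/def2-SVP//B3LYP-D3(BJ)/def2-SVP raises the barrier, counted from the separated molecules, by 6.9 kcal/mol; both barriers are in electronic energy in the gas phase. Now return to the functional of the geometry and swap the basis set: set against B3LYP-D3(BJ)/def2-SVP, B3LYP-D3(BJ)/6-31G(d)//B3LYP-D3(BJ)/def2-SVP lowers the barrier, counted from the separated molecules, by 1.2 kcal/mol; both barriers are in electronic energy in the gas phase. Stay on that second basis set and change the functional: set against B3LYP-D3(BJ)/def2-SVP, M06-2X/6-31G(d)//B3LYP-D3(BJ)/def2-SVP raises the barrier, counted from the separated molecules, by 2.2 kcal/mol; both barriers are in electronic energy in the gas phase. Then comes a new functional on a new basis set: set against B3LYP-D3(BJ)/def2-SVP, ωB97M-V/def2-TZVP//B3LYP-D3(BJ)/def2-SVP raises the barrier, counted from the separated molecules, by 4.4 kcal/mol; both barriers are in electronic energy in the gas phase. The remaining level also brings its own functional and basis set: set against B3LYP-D3(BJ)/def2-SVP, ωB97X-D/6-311+G(d,p)//B3LYP-D3(BJ)/def2-SVP raises the barrier, counted from the separated molecules, by 2.9 kcal/mol; both barriers are in electronic energy in the gas phase.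

Now the barriers themselves, in the same order of levels and with the geometry's own level at the head: on the geometries optimised at B3LYP-D3(BJ)/def2-SVP, the saddle point's and those of the minima on both sides, the barrier in electronic energy above the separated molecules in the gas phase comes to 4.9 kcal/mol at B3LYP-D3(BJ)/def2-SVP, 11.8 kcal/mol at B3LYP/def2-SVP, 3.7 kcal/mol at B3LYP-D3(BJ)/6-31G(d), 7.1 kcal/mol at M06-2X/6-31G(d), 9.3 kcal/mol at ωB97M-V/def2-TZVP and 7.8 kcal/mol at ωB97X-D/6-311+G(d,p).

For the reaction energy, begin again at the geometry's own level, where the calculation comes to a reaction energy of -62.0 kcal/mol at B3LYP-D3(BJ)/def2-SVP in the gas phase, in electronic energy, between the separate, relaxed molecules of the two sides. The plain form of the functional on the same basis set has a reaction energy of -54.8 kcal/mol at B3LYP/def2-SVP//B3LYP-D3(BJ)/def2-SVP in the gas phase, in electronic energy, between the separate, relaxed molecules of the two sides. The swapped basis set comes out at a reaction energy of -63.4 kcal/mol at B3LYP-D3(BJ)/6-31G(d)//B3LYP-D3(BJ)/def2-SVP in the gas phase, in electronic energy, between the separate, relaxed molecules of the two sides. The changed functional on that basis set stands at a reaction energy of -72.0 kcal/mol at M06-2X/6-31G(d)//B3LYP-D3(BJ)/def2-SVP in the gas phase, in electronic energy, between the separate, relaxed molecules of the two sides. The next level has a reaction energy of -68.5 kcal/mol at ωB97M-V/def2-TZVP//B3LYP-D3(BJ)/def2-SVP in the gas phase, in electronic energy, between the separate, relaxed molecules of the two sides. The remaining level has a reaction energy of -68.4 kcal/mol at ωB97X-D/6-311+G(d,p)//B3LYP-D3(BJ)/def2-SVP in the gas phase, in electronic energy, between the separate, relaxed molecules of the two sides.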